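In `COC(=O)c1ccc([C:5]([S:2][CH2:3][CH:7]=[CH2:4])=[CH2:1])cc1>>COC(=O)c1ccc([C:5](=[S:2])[CH2:1][CH2:4][CH:7]=[CH2:3])cc1`, the bond to make is C1-C4 and the bond to break is S2-C3. Now follow the drawing along the chain. C5-S2 rises to a double bond, C1-C5 drops to a single bond, C3-C7 rises to a double bond and C7-C4 drops to a single bond. C5 carries the benzene ring with its ester group, and you will see that ring drawn alike on both sides. The step drawn here, read from left to right, is a Claisen-type [3,3]-sigmatropic rearrangement of an allyl vinyl or allyl aryl ether, sulfide or amine. At the saddle point, the reacting atoms form a ring of six atoms, in a boat shape.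

So when you say "the barrier" of this saddle point, which number do you mean? How far does it move with the kind of energy, with the method, with the medium? First the convention: the level is ωB97M-V/def2-TZVP//B3LYP-D3(BJ)/def2-SVP in the gas phase and the energies are given in electronic energy, unless something else is named; a barrier is counted from the reactant at its lowest located minimum. The calculation gives a 32.4 kcal/mol barrier in electronic energy above the reactant at its lowest located minimum at ωB97M-V/def2-TZVP//B3LYP-D3(BJ)/def2-SVP in the gas phase.

Now go from one kind of energy to the next. With zero-point energy included, you have a 32.1 kcal/mol barrier in electronic energy with zero-point energy above the reactant at its lowest located minimum at ωB97M-V/def2-TZVP//B3LYP-D3(BJ)/def2-SVP in the gas phase. What is the enthalpy of activation? It is the heat content of the saddle point minus that of the reactant, with vibrational and thermal terms counted in at constant pressure. Here you find a 31.5 kcal/mol barrier in enthalpy above the reactant at its lowest located minimum at ωB97M-V/def2-TZVP//B3LYP-D3(BJ)/def2-SVP in the gas phase. Free energy comes next, as a 32.8 kcal/mol barrier in free energy (harmonic, 1 atm) above the reactant at its lowest located minimum at ωB97M-V/def2-TZVP//B3LYP-D3(BJ)/def2-SVP in the gas phase. And the low modes? Their treatment after Grimme brings a 32.7 kcal/mol barrier in free energy (low modes after Grimme, 1 atm) above the reactant at its lowest located minimum at ωB97M-V/def2-TZVP//B3LYP-D3(BJ)/def2-SVP in the gas phase. What about the standard state? The harmonic treatment gives a 32.8 kcal/mol barrier in free energy (harmonic, 1 M) above the reactant at its lowest located minimum at ωB97M-V/def2-TZVP//B3LYP-D3(BJ)/def2-SVP in the gas phase. With the Grimme treatment you have a 32.7 kcal/mol barrier in free energy (low modes after Grimme, 1 M) above the reactant at its lowest located minimum at ωB97M-V/def2-TZVP//B3LYP-D3(BJ)/def2-SVP in the gas phase.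

Next, keep the geometries and change the method. With the saddle point and the minima on both sides kept as optimised at B3LYP-D3(BJ)/def2-SVP, the barrier in electronic energy above the reactant at its lowest located minimum in the gas phase comes to 24.4 kcal/mol at B3LYP-D3(BJ)/def2-SVP, 23.7 kcal/mol at B3LYP-D3(BJ)/6-31G(d), 26.5 kcal/mol at PBE0-D3(BJ)/def2-SVP, 32.6 kcal/mol at ωB97X-D/def2-TZVP and 32.4 kcal/mol at ωB97M-V/def2-TZVP. Each change has its own shift. Keep the functional and swap the basis set: in electronic energy in the gas phase, the change from B3LYP-D3(BJ)/def2-SVP to B3LYP-D3(BJ)/6-31G(d)//B3LYP-D3(BJ)/def2-SVP moves the barrier, counted from the reactant at its lowest located minimum, by 0.7 kcal/mol, which counts as about the same. Change the functional on the same basis set: in electronic energy in the gas phase, the change from B3LYP-D3(BJ)/def2-SVP to PBE0-D3(BJ)/def2-SVP//B3LYP-D3(BJ)/def2-SVP raises the barrier, counted from the reactant at its lowest located minimum, by 2.1 kcal/mol. Change both: in electronic energy in the gas phase, the change from B3LYP-D3(BJ)/def2-SVP to ωB97X-D/def2-TZVP//B3LYP-D3(BJ)/def2-SVP raises the barrier, counted from the reactant at its lowest located minimum, by 8.2 kcal/mol.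

And the medium? Start with toluene: going from the gas phase to a conductor-like polarizable continuum model of toluene at B3LYP-D3(BJ)/def2-SVP, in electronic energy, moves the barrier, counted from the reactant at its lowest located minimum, by 0.7 kcal/mol, which counts as about the same. Then, going from the gas phase to the SMD (solvation model based on density) continuum model of toluene at B3LYP-D3(BJ)/def2-SVP, in electronic energy, lowers the barrier, counted from the reactant at its lowest located minimum, by 1.3 kcal/mol. Turn to acetonitrile: going from the gas phase to a conductor-like polarizable continuum model of acetonitrile at B3LYP-D3(BJ)/def2-SVP, in electronic energy, lowers the barrier, counted from the reactant at its lowest located minimum, by 1.5 kcal/mol. Then, going from the gas phase to the SMD (solvation model based on density) continuum model of acetonitrile at B3LYP-D3(BJ)/def2-SVP, in electronic energy, lowers the barrier, counted from the reactant at its lowest located minimum, by 2.0 kcal/mol.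

Where does the step lead? The step shows a reaction energy of -5.9 kcal/mol in electronic energy between the minima at the two ends of the path at B3LYP-D3(BJ)/def2-SVP in the gas phase. The step has a reaction energy of -3.3 kcal/mol in electronic energy between the minima at the two ends of the path at ωB97M-V/def2-TZVP//B3LYP-D3(BJ)/def2-SVP in the gas phase.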